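This case is narrow: one group on a diene differs, and the partner stays the aldehyde `O=CC(F)F`, which carries a difluoromethyl group on its carbonyl carbon. The ethyl member starts from `C=CC(=C)CC` and runs as `CC[C:1]([CH:3]=[CH2:4])=[CH2:5].FC(F)[CH:9]=[O:7]>>CC[C:1]1=[CH:3][CH2:4][O:7][C@H:9](C(F)F)[CH2:5]1`. The bromo member starts from `C=CC(=C)Br` and runs as `Br[C:1]([CH:3]=[CH2:4])=[CH2:5].FC(F)[CH:9]=[O:7]>>FC(F)[C@@H:9]1[CH2:5][C:1](Br)=[CH:3][CH2:4][O:7]1`. The atom labels serve both drawings. The two bonds that form are C5-C9 and C4-O7, and a ring of six atoms closes, with oxygen as its one heteroatom. As drawn, C5-C1 and C3-C4 drop to single bonds, C1-C3 rises to a double bond, and C9-O7 drops to a single bond. The varied group, ethyl in one member and bromo in the other, stands on C1. That carbon gains neither of the new bonds. It is bonded to C5, an atom that does gain one, and the difluoromethyl group sits on C9, the other end of C5-C9.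

The forecaster pictured positive charge building across the diene fragment, at C1 above all. It reasoned that an ethyl group would stabilize that charge and raise the donor orbital of the diene. It reasoned that bromine would pull electron density away and lower that orbital. Lone-pair donation from bromine was thought to be too weak to offset the pull. The forecaster expected the ethyl member to have the lower barrier. It judged that the contrast between a weak alkyl donor and a halogen would be real but not large.

What follows is electronic energy at ωB97M-V/def2-TZVP on geometries from B3LYP-D3(BJ)/def2-SVP in the gas phase, with each barrier counted from the separated molecules, wherever nothing else is named. The blind forecast that the ethyl member would have the lower barrier holds: the barrier in electronic energy above the separated molecules at ωB97M-V/def2-TZVP//B3LYP-D3(BJ)/def2-SVP in the gas phase for the ethyl member, 17.5 kcal/mol, is lower than that for the bromo member, 19.0 kcal/mol. On the size of the gap, the blind forecast of 2.0 kcal/mol for the gap by which the ethyl member would lie below the other, both barriers taken in electronic energy above the separated molecules at ωB97M-V/def2-TZVP//B3LYP-D3(BJ)/def2-SVP in the gas phase, came out 0.5 kcal/mol too large, which counts as a hit. With the ethyl group in place of the bromo group on C1, the barrier in electronic energy above the separated molecules at ωB97M-V/def2-TZVP//B3LYP-D3(BJ)/def2-SVP in the gas phase of the ethyl member lies 1.5 kcal/mol below that of the bromo member.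

What do the two transition states look like? In each member the reacting atoms form a ring of six atoms, and the shape is endo in each. The charges are IAO charges and the bond orders are of Wiberg's kind, in the IAO basis, at B3LYP-D3(BJ)/def2-SVP. C5 is bonded to the carbon that carries the varied group, and the question of progress starts at the bond this atom is making, taken with its partner across the ring. At the transition state of the ethyl member, C5-C9 is further along than C4-O7, and at the transition state of the bromo member, C4-O7 is less advanced than C5-C9. Setting the members side by side at the reacting atoms, the two members are about the same in the mean share of their change in bond order that the two forming bonds have made, the charge on C5, the charge on C4, the charge on C9, the charge on O7 and the synchronicity, all at the transition state. Along the path, the transition state is early in both members. At the end of the step stand the two ring products, and the reaction energy in electronic energy between the separate, relaxed molecules of the two sides at ωB97M-V/def2-TZVP//B3LYP-D3(BJ)/def2-SVP in the gas phase for the bromo member, -34.7 kcal/mol, and that for the ethyl member, -34.8 kcal/mol, are about the same. In a second reading of the two barriers, the barrier in electronic energy above the separated molecules at B3LYP-D3(BJ)/def2-SVP in the gas phase for the bromo member, 12.9 kcal/mol, is higher than that for the ethyl member, 11.2 kcal/mol.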